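`Clc1ccc([C:6]#[N+:7][S-:2])cc1.C[CH:3]=[CH2:9]`

Two bonds have to be made in this step, C6-C3 and S2-C9, and the reaction as drawn is `Clc1ccc([C:6]#[N+:7][S-:2])cc1.C[CH:3]=[CH2:9]>>C[C@@H:3]1[C:6](c2ccc(Cl)cc2)=[N:7][S:2][CH2:9]1`. As drawn, from left to right, this step is a 1,3-dipolar cycloaddition of a nitrile sulfide to an alkene.

As drawn, the step breaks no bond outright: every pair of atoms linked in the reactants stays linked in the product, and what changes in the old bonds is their order. C6-N7 is drawn as a triple bond in the nitrile sulfide `[S-][N+]#Cc1ccc(Cl)cc1` and as a double bond in the product `C[C@H:3]1[CH2:9][S:2][N:7]=[C:6]1c1ccc(Cl)cc1`. C3-C9 is drawn as a double bond in propene `C=CC` and drops to a single bond in the product.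

The nitrile sulfide is a chain of three atoms, C6, N7 and S2, with a formal positive charge on N7 and a formal negative charge on S2. S2 stands at the end of this chain and is bonded to N7 alone. C6, at the other end, bears an aryl group: a phenyl ring with a chlorine atom para to the point of attachment. Nitrogen and sulfur stay joined in the product, and the two formal charges are gone there.

In propene the two alkene carbons differ. C3 carries a methyl group and one hydrogen, while C9 is a methylene end with two hydrogens and no further group. Two orientations of the partners can therefore be drawn. In the one given here, the aryl-bearing C6 bonds to the methyl-bearing C3, and the terminal sulfur S2 bonds to the methylene carbon C9.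

The product is a five-membered ring. Going round it from the methyl-bearing carbon, one meets C3, C6, N7, S2 and C9, and then C3 again. The aryl group and the methyl group stand on neighbouring ring atoms, C6 and C3, and the methylene carbon C9 lies between C3 and the sulfur. C3 now has four different neighbours, namely hydrogen, the methyl group, C6 and C9, and it is drawn with one configuration. The new bonds thus join C6 and S2 of the nitrile sulfide to C3 and C9 of propene.

Energies are electronic, at B3LYP-D3(BJ)/def2-SVP in the gas phase, counted from the complex of the two partners; how far a bond has come means the share made of its change in Wiberg bond order between the path's two ends. The barrier comes to 13.3 kcal/mol, the reaction energy to -37.2 kcal/mol. At the saddle point C6-C3 measures 2.28 Å (bond order 0.28) and S2-C9 measures 2.71 Å (bond order 0.27). On the mean the two forming bonds have come 28% of their way at the saddle point; the 410 steps of its class computed alike show a median of 27%, eight of ten between 22% and 32%: this step lies inside that span. Up to a reaction energy of -33.6 kcal/mol, their median, these steps make up the more downhill half, with saddle points at a median of 26%; the other half at 29%: in this class the bonds have come less far at the saddle points of the more downhill steps; this step is of the more downhill half. Taken class by class, 87 classes computed alike: the classes' saddle points lie at a median of 27% in the third with the most downhill median reaction energies (-107.9 kcal/mol to -31.5 kcal/mol), 39% in the middle third, 51% in the third at the uphill end (-9.5 kcal/mol to +39.7 kcal/mol); this step's class, at -33.6 kcal/mol, belongs to the first third; for related steps textbooks know this direction, the more downhill the earlier the saddle point, as the Hammond postulate. B3LYP-D3(BJ)/def2-SVP puts this step's reaction energy too high: on the same geometries ωB97M-V/def2-TZVP gives -47.0 kcal/mol. At ωB97M-V/def2-TZVP the median reaction energy for this step's class would be about -44 kcal/mol in place of -33.6 kcal/mol.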